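`C/[CH:9]=[N+:6](/C)[O-:3].Fc1ccc([C:2](c2ccccc2)=[S:1])cc1`

The bonds to track, by label, are C9-S1, O3-C2, C9-N6 and S1-C2, all in `C/[CH:9]=[N+:6](/C)[O-:3].Fc1ccc([C:2](c2ccccc2)=[S:1])cc1>>C[C@H:9]1[N:6](C)[O:3][C@@:2](c2ccccc2)(c2ccc(F)cc2)[S:1]1`. As drawn, from left to right, this step is a 1,3-dipolar cycloaddition of a nitrone to a thiocarbonyl group. The other way round in which these two partners could join is not computed here, so this calculation says nothing on which way round is preferred.

The left side holds two separate molecules. In the nitrone, C9 carries one hydrogen and a methyl group and is double-bonded to N6. N6 carries a second methyl group and O3, with a formal plus charge on N6 and a formal minus charge on O3. The two methyl groups are drawn trans across the C9-N6 double bond. The other molecule is a diaryl thioketone: C2 is double-bonded to S1 and carries an unsubstituted phenyl ring and a phenyl ring with fluorine para to C2.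

The right side is one neutral molecule. C9-S1 forms, joining the carbon end of the nitrone to sulfur. O3-C2 forms, joining the oxygen end of the nitrone to the thiocarbonyl carbon. No bond is drawn as breaking outright. C9-N6 drops to a single bond, and S1-C2 drops to a single bond. The formal charges on N6 and O3 are gone. The new ring has five members, running S1, C9, N6, O3, C2. In it, C9 bears hydrogen and its methyl group, N6 bears its methyl group, and C2 bears both aryl rings. C9 and C2 are stereocentres in the product, each drawn with a defined configuration.

Both levels are run on one set of geometries, from B3LYP-D3(BJ)/def2-SVP; each reaction energy is taken between the separate, relaxed molecules of the two sides; the energies are electronic, in the gas phase. For this step the calculation gives a reaction energy of -20.2 kcal/mol at B3LYP-D3(BJ)/def2-SVP and of -12.8 kcal/mol at B3LYP-D3(BJ)/def2-TZVP, a shift of +7.4 kcal/mol. Over 40 counted steps of this class, the median shift is +5.3 kcal/mol, with eight of ten between +4.3 kcal/mol and +7.0 kcal/mol; this step, not one of those counted, lies over that span. With a further step of this class in hand, add 5.3 kcal/mol to the value at B3LYP-D3(BJ)/def2-SVP, and the result estimates its reaction energy at B3LYP-D3(BJ)/def2-TZVP, usually to within 1.7 kcal/mol, that span's farthest reach from its median; what the margin covers is the shift's spread among the counted steps, not the error of either level. Applied to this step, the rule turns -20.2 kcal/mol into -14.9 kcal/mol (plus 5.3 kcal/mol); at B3LYP-D3(BJ)/def2-TZVP the calculation gives -12.8 kcal/mol, 2.1 kcal/mol away, outside the margin.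

How often such an estimate holds was counted on some computed cases of the class; for further cases it may hold less often.

For steps of this kind the more reliable ωB97M-V/def2-TZVP puts the reaction energy about 10 kcal/mol lower than B3LYP-D3(BJ)/def2-TZVP does, which would make it about -23 kcal/mol for this step.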